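What exactly changes between the two molecules of this step, atom by atom?

Start with what sits on the reacting atoms in the step as drawn, `CS[C:8](=[S:2])[O:3][c:4]1ccc(C2CCC2)cc1>>CS[C:8]([S:2][c:4]1ccc(C2CCC2)cc1)=[O:3]`: on the left, C8 carries a methylsulfanyl group, a double bond to S2 and a single bond to O3, and O3 links C8 to C4, a carbon of a benzene ring. The step drawn here, read from left to right, is a 1,3 shift of an aryl group from oxygen to sulfur in O-aryl thiono compounds.

The benzene ring bears one further substituent, a cyclobutyl group, on the carbon opposite C4. In the reactant S2 is a terminal atom, bonded to C8 alone, and C4 has two ring neighbours besides O3.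

The product is an isomer of the reactant. In it C8 is bonded to the sulfur of the methylsulfanyl group, to O3 by a double bond and to S2 by a single bond. Here O3 is the terminal atom, bonded to C8 alone, and S2 links C8 to C4.

At C4 one bond is new and one is gone: C4-S2 forms and C4-O3 breaks. At C8, the C8-S2 bond drops to a single bond and O3-C8 rises to a double bond. Each sulfur of the product stands between two carbons: the sulfur of the methylsulfanyl group between the methyl carbon and C8, and S2 between C8 and C4. In the reactant, O3 holds the bridging place between C8 and the ring.

All energies are electronic energies in the gas phase; the two levels differ in how the energy is computed, not in the structures: the geometries are those of B3LYP-D3(BJ)/def2-SVP; reaction energies are differences between the reactant and the product, each at its lowest located minimum. At M06-2X/def2-TZVP this step's reaction energy is -13.8 kcal/mol; at ωB97M-V/def2-TZVP it is -14.9 kcal/mol; the shift is -1.1 kcal/mol. Among the 253 steps counted for this class, shifts run from -1.5 kcal/mol to -1.1 kcal/mol in eight cases of ten, with a median of -1.2 kcal/mol; this step is among those counted and lies at the upper end of that span. With a further step of this class in hand, its reaction energy at M06-2X/def2-TZVP less 1.2 kcal/mol stands for the one at ωB97M-V/def2-TZVP, allowing 0.3 kcal/mol (how far that span reaches from its median); the margin is on the shift between the two levels alone, not on how accurate either level is. Applied to this step, the rule turns -13.8 kcal/mol into -15.0 kcal/mol (less 1.2 kcal/mol), where ωB97M-V/def2-TZVP gives -14.9 kcal/mol; the two values lie 0.1 kcal/mol apart, inside the margin; the rule aside, 1.1 kcal/mol separates the value at M06-2X/def2-TZVP from the value at ωB97M-V/def2-TZVP.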